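Notes to self on the step `CC[C:7](C)=[N+:1]=[N-:8].CO[CH:4]=[CH2:5]>>CC[C@:7]1(C)[N:1]=[N:8][CH2:5][C@H:4]1OC`. Start with what sits where. In `CC[C:7](C)=[N+:1]=[N-:8]` the carbon C7 carries an ethyl and a methyl group and is tied to N1, with N8 at the open end. In `CO[CH:4]=[CH2:5]` the methoxy group sits on C4, and C5 is a plain methylene end. C7-C4 forms and N8-C5 forms, so a ring closes. The product `CC[C@]1(C)N=NC[C@H]1OC` is a five-membered ring with the methoxy carbon next to the carbon that holds ethyl and methyl.

The forecaster reasoned that the diazo carbon is the nucleophilic end and that the methoxy group pushes density into the alkene. It thought that such a pairing is poorly matched and that the barrier should sit above that of a bare alkene. Joining two substituted carbons was expected to push the barrier up again. For the reaction energy the forecaster argued that two new sigma bonds should pay well, but that the packed ring would take back a part.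

Convention before any number: energies are given in electronic energy at ωB97M-V/def2-TZVP//B3LYP-D3(BJ)/def2-SVP in the gas phase, unless something else is named, and a barrier is counted from the separated molecules. For the saddle point I note a barrier of 17.1 kcal/mol in electronic energy above the separated molecules at ωB97M-V/def2-TZVP//B3LYP-D3(BJ)/def2-SVP in the gas phase. On the climb, the blind forecast of 23.0 kcal/mol for the barrier in electronic energy above the separated molecules at ωB97M-V/def2-TZVP//B3LYP-D3(BJ)/def2-SVP in the gas phase was 5.9 kcal/mol too high. The blind forecast of -36.0 kcal/mol for the reaction energy in electronic energy between the separate, relaxed molecules of the two sides at ωB97M-V/def2-TZVP//B3LYP-D3(BJ)/def2-SVP in the gas phase was 2.2 kcal/mol too high.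

Now the kinds of energy, one at a time. With vibrations at their zero level, going from electronic energy to electronic energy with zero-point energy at B3LYP-D3(BJ)/def2-SVP in the gas phase raises the barrier, counted from the separated molecules, by 1.2 kcal/mol. Next, going from electronic energy to enthalpy at B3LYP-D3(BJ)/def2-SVP in the gas phase moves the barrier, counted from the separated molecules, by 0.4 kcal/mol, which counts as about the same. Then the free energy: going from electronic energy to free energy (harmonic, 1 atm) at B3LYP-D3(BJ)/def2-SVP in the gas phase raises the barrier, counted from the separated molecules, by 14.3 kcal/mol. Treating the low modes differently, going from electronic energy to free energy (low modes after Grimme, 1 atm) at B3LYP-D3(BJ)/def2-SVP in the gas phase raises the barrier, counted from the separated molecules, by 14.6 kcal/mol. The standard state of a free energy for dissolved species is a fixed concentration of one mole per litre in place of a fixed gas pressure. On that footing the calculation has a barrier of 29.6 kcal/mol in free energy (harmonic, 1 M) above the separated molecules at ωB97M-V/def2-TZVP//B3LYP-D3(BJ)/def2-SVP in the gas phase.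

Last, where the count starts. The two partners can form a complex, and from there the same saddle point has a barrier of 21.2 kcal/mol in electronic energy above the complex of the two partners at ωB97M-V/def2-TZVP//B3LYP-D3(BJ)/def2-SVP in the gas phase.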